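In the pyrone `O=c1o[cH:4][c:9](C(F)(F)F)[cH:2][cH:8]1`, C4 carries the ring oxygen and one hydrogen, C8 carries one hydrogen and is bonded to the ring's carbonyl carbon, and C9, the ring atom next to C4, bears the trifluoromethyl group. In the alkyne `CCOC(=O)[C:6]#[CH:3]`, C6 bears the ethyl ester group through its carbonyl carbon, and C3 is the terminal carbon with one hydrogen. The product is `CCOC(=O)[C:6]1=[CH:3][C@@H:4]2OC(=O)[C@H:8]1[CH:2]=[C:9]2C(F)(F)F`, a bicyclic lactone. As drawn, from left to right, this step is a Diels-Alder reaction of a 2-pyrone with an alkyne. Two bonds form, C8-C6 and C4-C3. The new bond C4-C3 links the terminal carbon of the alkyne to the carbon that carries the ring oxygen, and the new bond C8-C6 links the ester-bearing carbon to the carbon beside the lactone carbonyl. C4 and C8 are the bridgeheads of the product, each drawn as a stereocentre with one hydrogen. Three bridges of two atoms join them: the ring oxygen with the carbonyl carbon, C3 with C6, and C9 with C2. The drawing breaks no bond between two atoms outright. C6-C3, a triple bond in the alkyne, drops to a double bond. Written with localised bonds, the pyrone has double bonds at C9-C4 and C8-C2 and a single bond at C2-C9. C9-C4 drops to a single bond, C8-C2 drops to a single bond, and C2-C9 rises to a double bond. A reaction energy is the difference between the separate, relaxed molecules of the two sides; one set of geometries, optimised at B3LYP-D3(BJ)/def2-SVP, serves both levels; electronic energies in the gas phase are used throughout. The reaction energy of this step is -45.0 kcal/mol at B3LYP-D3(BJ)/def2-SVP, -37.5 kcal/mol at B3LYP-D3(BJ)/def2-TZVP: the reaction energy shifts by +7.5 kcal/mol. For this class (389 counted steps), shifts run from +6.3 kcal/mol to +8.0 kcal/mol in eight cases of ten, with a median of +7.0 kcal/mol; among those counted, this step lies inside that span. On a further step of the class, add 7.0 kcal/mol to the value at B3LYP-D3(BJ)/def2-SVP, and the result estimates its reaction energy at B3LYP-D3(BJ)/def2-TZVP, give or take 1.0 kcal/mol, that span's farthest reach from its median; it is the shift's spread that the margin measures: how near either level comes to the true value is another matter. This step by the rule: -45.0 kcal/mol plus 7.0 kcal/mol comes to -38.0 kcal/mol; at B3LYP-D3(BJ)/def2-TZVP the calculation gives -37.5 kcal/mol, a gap of 0.5 kcal/mol, inside the margin. With the geometries unchanged, a better level, ωB97M-V/def2-TZVP, gives this step a reaction energy of -46.3 kcal/mol.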